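`C=C/[C:9](N)=[C:3](/[C:2](=O)O)[NH2:5]`

What does the barrier of this step come to in two kinds of calculation, where does the step stand in its class, and what is to be allowed for on a next step of that class?

C2-C9 has to be made and C2-C3 has to be broken in this step: `C=C/[C:9](N)=[C:3](/[C:2](=O)O)[NH2:5]>>C=C[C:9](N)([C:2](=O)O)[C-:3]=[NH2+:5]`. By its class are meant the steps of two public data sets, computed anew, that share its pattern of bonds formed, broken and changed in order between the same elements.

The reactant, `C=C/[C:9](N)=[C:3](\[NH2:5])[C:2](=O)O`, is an open-chain carboxylic acid, uncharged as drawn, with a carbon-carbon double bond between C3 and C9. Four atoms carry labels: C2, C3, C9 and N5. C3 bears the carboxylic acid group, attached through C2, and the amino group of N5. C9 bears another amino group and a vinyl group. The vinyl group keeps its double bond as drawn, and the amino group on C9 stays on C9. The carboxylic acid group stays whole, and C2 keeps both its oxygens; the group is the unit that passes from C3 to C9. No hydrogen changes its place in this step: N5 bears two hydrogens on both sides, and C3 bears none on either.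

At the saddle point C2, C3 and C9 form a ring of three atoms, and C3-N5 lies outside it.

In the product, `C=C[C:9](N)([C-:3]=[NH2+:5])[C:2](=O)O`, C2-C9 is the new bond, and C9 is a saturated carbon bearing the vinyl group, the amino group, the carboxylic acid group and C3. C3-C9 drops to a single bond and C3-N5 rises to a double bond. C3 now bears C9 and N5 and nothing else, and it carries a formal negative charge. N5 carries a formal positive charge, and the product as a whole stays neutral.

Gas phase, electronic energies, barriers from the minimum at the reactant end of the path; the geometries come from B3LYP-D3(BJ)/def2-SVP.

This step's barrier is 65.3 kcal/mol at B3LYP/def2-SVP and 65.2 kcal/mol at B3LYP-D3(BJ)/def2-SVP: it moves by -0.1 kcal/mol.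

In its class, 116 steps computed alike, the same change comes to -0.1 kcal/mol in the median and to between -0.6 kcal/mol and +0.3 kcal/mol in eight of ten: this step lies inside that span.

A small median move, -0.1 kcal/mol: what counts on a next step of this class computed alike is the allowance, 0.5 kcal/mol around the barrier at B3LYP/def2-SVP with the median added: it held in eight of ten or more of these steps.

On this step itself 65.3 kcal/mol with the median added gives 65.2 kcal/mol, 0.0 kcal/mol from the 65.2 kcal/mol at B3LYP-D3(BJ)/def2-SVP: within that allowance; with nothing added the two barriers lie 0.1 kcal/mol apart; this step is one of the 116 steps counted.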